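Two bonds have to be made in `Clc1cccc([N:6]=[N+:2]=[N-:1])c1.C1C[CH:3]=[CH:7]O1>>Clc1cccc([N:6]2[N:2]=[N:1][C@@H:3]3CCO[C@H:7]23)c1`: N6-C7 and N1-C3. C7-C3 drops to a single bond, and N6-N2 drops to a single bond as well. Trust nothing until the drawing has been checked atom by atom. N6 carries the chlorinated benzene ring, and N1 is the terminal nitrogen of the azide chain, with N2 between them. N2 bears the formal positive charge and N1 the formal negative charge; the product drawing has neither charge. C7 carries the ring oxygen, while C3 carries a ring methylene group, so the two alkene carbons differ. As drawn, N6 goes to C7 and N1 to C3. Each of C3 and C7 keeps one hydrogen and is drawn as a stereocentre in the product. The product holds a five-membered ring with three nitrogens, fused to the five-membered ring that holds the oxygen.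

As drawn, from left to right, this step is a 1,3-dipolar cycloaddition of an azide to an alkene.

Terms before numbers: unless something else is named, barriers are counted from the complex of the two partners and given in electronic energy, in the gas phase, at B3LYP-D3(BJ)/def2-SVP. Likewise, bond orders are Wiberg bond orders in the IAO basis.

Take N6 and C7, then N1 and C3: what separates each pair at the near end of the stretch? 2% of the way along the stretch of the path in which the bonds change, the electronic energy at B3LYP-D3(BJ)/def2-SVP in the gas phase lies 9.5 kcal/mol above the complex of the two partners; N6-C7 measures 2.60 Å (bond order 0.05), N1-C3 measures 2.60 Å (0.06).

And the saddle point itself: where on that stretch does it stand? The transition state comes at 34% of the stretch of the path in which the bonds change. By bond order, how far have N6-C7 and N1-C3 come there? The two forming bonds have made 30% of their change in bond order at the transition state, on average: by that measure (under 40% early, over 60% late) it is early; where it lies on the way, in per cent of the stretch, is another measure.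

How high does the calculation put that saddle point? The computed answer is a barrier of 15.2 kcal/mol at B3LYP-D3(BJ)/def2-SVP in the gas phase, in electronic energy, above the complex of the two partners. A sceptic asks for a second calculation, and that one gives a barrier of 19.9 kcal/mol at ωB97M-V/def2-TZVP//B3LYP-D3(BJ)/def2-SVP in the gas phase, in electronic energy, above the complex of the two partners.

Do N6-C7 and N1-C3 change together, or one after the other? Along the path N6-C7 lags behind N1-C3. In figures, N1-C3 has made half of its change by 41% of the stretch of the path in which the bonds change, and N6-C7 has made half of its change by 63% of that stretch. Along the path the bonds change in one stage.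

Now look again at N6, C7, N1 and C3 beyond the saddle point: what do the pairs measure there? 76% of the way along the stretch of the path in which the bonds change, the electronic energy at B3LYP-D3(BJ)/def2-SVP in the gas phase lies 1.9 kcal/mol below the complex of the two partners; N6-C7 measures 1.92 Å (bond order 0.62), N1-C3 measures 1.51 Å (0.94). The point at 76% of that stretch is not the path's end: its energy stands 26.6 kcal/mol above the minimum at the product end of the path. The calculation gives a reaction energy of -28.5 kcal/mol at B3LYP-D3(BJ)/def2-SVP in the gas phase, in electronic energy, between the minima at the two ends of the path.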